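On seeing `C=[C:6]([CH3:3])[C:5](N)=[C:4](N)[NH2:9]`, the forecaster pictured a cyclic hydrogen shift that would expel methane. The structures as drawn fix the bookkeeping. H9 sits on N9, N9 is bonded to C4, C4 is doubly bonded to C5, C5 is singly bonded to C6, and C6 carries the methyl carbon C3 as well as a terminal methylidene group. In the products, `[CH4:3]` and `[H]/[N:9]=[C:4](\N)[C:5](N)=[C:6]=C`, the former H9 is attached to C3, and the methyl group is gone from C6. Thus C3-H9 forms, while N9-H9 breaks and C3-C6 breaks. Along the chain between them, C4-N9 rises to a double bond, C5-C4 drops to a single bond, and C5-C6 rises to a double bond. C6 then holds two cumulated double bonds. The atoms H9, N9, C4, C5, C6 and C3 close the loop through which all of this happens.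

The forecaster reasoned that loss of methane should be the hardest variant of such a fragmentation, because a strong carbon-carbon single bond would have to be cleaved. It reasoned further that the methyl carbon would be a poor acceptor for the migrating hydrogen, since nothing would assist its arrival there. The forecaster thought that the amino groups on C4 and C5 should give some relief, and it thought that a hydrogen on nitrogen would be given up more readily than one on carbon. Weighing these against each other, the forecaster expected a high but somewhat softened barrier. The forecaster assumed that the products would lie well above the reactant, so the saddle point was expected to look like the products. The forecaster therefore pictured a carbon-carbon bond that would be stretched past the middle of its cleavage, and it pictured a new bond to hydrogen that would still be closing.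

The geometry comes first. The optimised reactant minimum has a C3-C6 distance of 1.52 Å at the reactant end of the path and an N9-H9 distance of 1.01 Å. At the saddle point, where the reacting atoms form a ring of six atoms, the new bond to the methyl carbon shows a C3-H9 distance of 1.48 Å at the transition state, against a C3-H9 distance of 1.10 Å at the product end of the path. The blind forecast of 1.45 Å for C3-H9 at the transition state was 0.03 Å too short, which counts as a hit. The donor bond to nitrogen is found with an N9-H9 distance of 1.23 Å. The bond that releases the methyl group has a C3-C6 distance of 2.35 Å. On that separation, the forecast of 2.15 Å for C3-C6 was 0.20 Å too short.

How the electrons have moved at this geometry needs a convention: bond orders are Wiberg bond orders in the IAO basis and charges are IAO charges, at B3LYP-D3(BJ)/def2-SVP. The methyl carbon is tied to its old and new partners by a C3-C6 bond order of 0.31 at the transition state and a C3-H9 bond order of 0.37, and the hydrogen keeps an N9-H9 bond order of 0.52. Within the chain the calculation finds a C4-N9 bond order of 1.42, a C5-C4 bond order of 1.18 and a C5-C6 bond order of 1.50. The departing carbon starts as C3 with a charge of -0.39 e at the reactant end of the path and becomes C3 with a charge of -0.61 e at the transition state. Expressed as progress, C3-C6 stands at 70% of its change in bond order, whereas N9-H9 stands at 43% of its change in bond order and C3-H9 stands at 38% of its change in bond order. C3-C6 is further along than N9-H9 at the transition state, and at the transition state, C3-H9 is less advanced than C3-C6. The saddle point carries a single imaginary frequency of 1366i cm-1; of the stretching of the three forming and breaking bonds in the imaginary mode, C3-H9 makes up 52%, and of the stretching of the three forming and breaking bonds in the imaginary mode, N9-H9 makes up 47%. Along the path N9-H9 and C3-H9 change together, and along the path the bonds change in one stage. Over the whole set, the three forming and breaking bonds have made 50% of their change in bond order on average at the transition state. Regarding the place of the saddle point on the path, the blind forecast that the transition state would be late does not hold: the saddle point is central.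

The height of the climb remains. For the energies, unless something else is named, an energy here is an electronic energy at ωB97M-V/def2-TZVP on geometries from B3LYP-D3(BJ)/def2-SVP in the gas phase, and a barrier is counted from the minimum at the reactant end of the path. Between the two minima the computed path has a reaction energy in electronic energy between the minima at the two ends of the path at ωB97M-V/def2-TZVP//B3LYP-D3(BJ)/def2-SVP in the gas phase that comes to 25.3 kcal/mol. The saddle point stands at a 77.5 kcal/mol barrier in electronic energy above the minimum at the reactant end of the path at ωB97M-V/def2-TZVP//B3LYP-D3(BJ)/def2-SVP in the gas phase. The blind forecast of 62.0 kcal/mol for the barrier in electronic energy above the minimum at the reactant end of the path at ωB97M-V/def2-TZVP//B3LYP-D3(BJ)/def2-SVP in the gas phase was 15.5 kcal/mol too low.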